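`CC(=O)/[CH:3]=[S+:2]/[O-:6].CC(C)(C)[C:4]#[CH:8]`

The bonds to make are C3-C8 and O6-C4, in `CC(=O)/[CH:3]=[S+:2]/[O-:6].CC(C)(C)[C:4]#[CH:8]>>CC(=O)[C@H:3]1[S:2][O:6][C:4](C(C)(C)C)=[CH:8]1`. On the drawing, S2 keeps both its neighbours, C3 and O6, and the ring that closes has five atoms: C3, S2, O6, C4 and C8. C3-S2 drops to a single bond. The C8-C4 triple bond of the alkyne ends up drawn as a double bond in that ring, with the tert-butyl group on C4 and the acetyl group on C3. No bond comes apart completely as drawn. As drawn, from left to right, this step is a 1,3-dipolar cycloaddition of a sulfine (a thiocarbonyl oxide) to an alkyne. This sulfine has two forms, and this step starts from the one with the larger group on carbon across from the oxygen; its barrier and reaction energy count from that form alone.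

As someone deciding whether to set this up, I want one figure from the calculation: how high is the barrier? One and the same saddle point gives several honest answers to that. Which kind of energy is being quoted, and from which starting point is it counted?

Unless something else is named, an energy here is an electronic energy at ωB97M-V/def2-TZVP on geometries from B3LYP-D3(BJ)/def2-SVP in the gas phase and a barrier is counted from the separated molecules. Start with the bare electronic energy, where the calculation gives a 19.2 kcal/mol barrier at ωB97M-V/def2-TZVP//B3LYP-D3(BJ)/def2-SVP in the gas phase, in electronic energy, above the separated molecules. Zero-point energy brings a 20.1 kcal/mol barrier at ωB97M-V/def2-TZVP//B3LYP-D3(BJ)/def2-SVP in the gas phase, in electronic energy with zero-point energy, above the separated molecules. Enthalpy brings a 19.7 kcal/mol barrier at ωB97M-V/def2-TZVP//B3LYP-D3(BJ)/def2-SVP in the gas phase, in enthalpy, above the separated molecules.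

The quantity that goes into a rate constant is the gap between the starting molecules and the saddle point at a given temperature and standard state. The plain harmonic treatment gives a 32.2 kcal/mol barrier at ωB97M-V/def2-TZVP//B3LYP-D3(BJ)/def2-SVP in the gas phase, in free energy (harmonic, 1 atm), above the separated molecules. And the low vibrations? Handling them after Grimme gives a 33.1 kcal/mol barrier at ωB97M-V/def2-TZVP//B3LYP-D3(BJ)/def2-SVP in the gas phase, in free energy (low modes after Grimme, 1 atm), above the separated molecules. The harmonic treatment at the other standard state gives a 30.3 kcal/mol barrier at ωB97M-V/def2-TZVP//B3LYP-D3(BJ)/def2-SVP in the gas phase, in free energy (harmonic, 1 M), above the separated molecules. Both changes at once give a 31.2 kcal/mol barrier at ωB97M-V/def2-TZVP//B3LYP-D3(BJ)/def2-SVP in the gas phase, in free energy (low modes after Grimme, 1 M), above the separated molecules.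

All of these count from two molecules apart. There is a second place to start the count. From the complex that the two partners form, the electronic figure is a 24.2 kcal/mol barrier at ωB97M-V/def2-TZVP//B3LYP-D3(BJ)/def2-SVP in the gas phase, in electronic energy, above the complex of the two partners. The harmonic free energy gives a 26.8 kcal/mol barrier at ωB97M-V/def2-TZVP//B3LYP-D3(BJ)/def2-SVP in the gas phase, in free energy (harmonic, 1 atm), above the complex of the two partners. With the Grimme treatment of the low modes, the count gives a 25.7 kcal/mol barrier at ωB97M-V/def2-TZVP//B3LYP-D3(BJ)/def2-SVP in the gas phase, in free energy (low modes after Grimme, 1 M), above the complex of the two partners.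

How far apart do the two zeros lie? In the calculation, counted from the complex of the two partners the barrier in electronic energy at B3LYP-D3(BJ)/def2-SVP in the gas phase is 7.8 kcal/mol higher than counted from the separated molecules. The depth of the complex is no sharp number here: in a double-zeta basis close partners borrow each other's basis functions, and that lowers both the complex and the transition state by a few kcal/mol against the separated molecules.

What remains is where the step leads, the ring `CC(=O)[C@@H]1C=C(C(C)(C)C)OS1`.

The path shows a reaction energy of -58.6 kcal/mol at B3LYP-D3(BJ)/def2-SVP in the gas phase, in electronic energy, between the minima at the two ends of the path.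

The calculation shows a reaction energy of -50.7 kcal/mol at ωB97M-V/def2-TZVP//B3LYP-D3(BJ)/def2-SVP in the gas phase, in electronic energy, between the minima at the two ends of the path.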